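`C[N+:3](=[CH2:7])[N-:9]C(=O)c1ccccc1.N#CC[C:5]#[CH:8]>>C[N:3]1[CH2:7][CH:8]=[C:5](CC#N)[N:9]1C(=O)c1ccccc1`

`COC(=O)[N-:9][N+:3](C)=[CH2:7].N#CC[C:5]#[CH:8]>>COC(=O)[N:9]1[N:3](C)[CH2:7][CH:8]=[C:5]1CC#N`

As drawn, from left to right, either reaction is a 1,3-dipolar cycloaddition of an azomethine imine to an alkyne.

One swap separates the two: the phenyl member carries a phenyl ring on the carbonyl carbon of the azomethine imine, and the methoxy member carries a methoxy group on that carbon. Everything else in the drawings is shared. The azomethine imine is a three-atom unit. C7, a methylene end, is doubly bonded to N3, which holds a methyl group and the formal plus charge. N3 is bonded to N9, which holds the formal minus charge and the carbonyl group. The partner in both reactions is a terminal alkyne: C8 carries the hydrogen, and C5 carries a cyanomethyl group, whose cyano group plays no part in the drawn change. Two bonds form, C7-C8 and N9-C5. Nothing is drawn as breaking outright; C7-N3 drops to a single bond, and C8-C5 goes from triple to double. The carbonyl carbon is bonded directly to N9, an atom that gains a bond. The changed group sits on that carbonyl carbon, two bonds from N9, so it stands on a neighbour of a reacting atom. Each product is a neutral five-membered ring of N3, C7, C8, C5 and N9, with a double bond between C8 and C5, the methyl group on N3, the cyanomethyl group on C5 and the carbonyl group on N9.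

At 1.0 kcal/mol or less a gap counts as too close to call; the energies at both levels rest on the geometries optimised at B3LYP-D3(BJ)/def2-SVP; electronic energy and the gas phase apply to every barrier here; the two barriers have the same kind of zero: the separated molecules. At M06-2X/def2-TZVP one finds a barrier of 11.4 kcal/mol for the phenyl member and of 6.5 kcal/mol for the methoxy member: the methoxy member has the lower barrier, by 4.9 kcal/mol. The phenyl member's barrier stands at 10.4 kcal/mol and the methoxy member's at 5.1 kcal/mol at ωB97M-V/def2-TZVP: the methoxy member has the lower barrier, by 5.3 kcal/mol. With the change of level the phenyl member's barrier moves by -1.0 kcal/mol and the methoxy member's by -1.4 kcal/mol; taken as the methoxy member's barrier less the phenyl member's, the gap is -4.9 kcal/mol at M06-2X/def2-TZVP and -5.3 kcal/mol at ωB97M-V/def2-TZVP, a move of 0.4 kcal/mol. For the 259 pairs counted in this class, which 252 reactions make up, the same change of level moves a barrier by 1.0 kcal/mol in the median and a pair's gap by 0.2 kcal/mol, sizes without sign; eight of ten gaps move by 0.4 kcal/mol or less; of the 197 pairs with a called gap at M06-2X/def2-TZVP the order is the same at ωB97M-V/def2-TZVP for 196, the other way round for none and too close to call for 1; this pair is among those counted. When a further pair of the class is taken up, what the gap is at M06-2X/def2-TZVP serves as the estimate at ωB97M-V/def2-TZVP, and eight of ten stay within 0.4 kcal/mol of that; a single barrier is another matter: its median move, 1.0 kcal/mol, is at least twice the gap's, 0.2 kcal/mol; what is counted is what the change of level does to a pair's gap, not the error of either level. This pair's gap moves by 0.4 kcal/mol, within the allowance of 0.4 kcal/mol; the order of the two holds, with the methoxy member the lower at M06-2X/def2-TZVP as at ωB97M-V/def2-TZVP.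

How often such an estimate holds was counted on some computed cases of the class; for further cases it may hold less often.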